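Given the step `O=C(CNc1ccc(F)c(F)c1)N(C[CH:9]=[CH2:6])c1c(Cl)ccc(OC2CCNCC2)[c:2]1>>O=C(CNc1ccc(F)c(F)c1)N1C[CH:9][CH2:6][c:2]2c(OC3CCNCC3)ccc(Cl)c21`, how far apart do C2 and C6 stand at the transition state, and how high is the barrier?

The answer begins with the drawn structures. In the reactant, C2 is the radical carbon of the benzene ring. One ring neighbour of C2 bears the amide nitrogen and the other bears the ether oxygen. The chlorine stands on the ring carbon next to the one that bears the nitrogen. The amide nitrogen also carries the allyl group, whose double bond joins C9 to the terminal methylene carbon C6.

What happens here is an attack of an aryl radical on an allyl group that closes a six-membered ring.

One bond forms, C6-C2, and as drawn no bond breaks. C6-C9 becomes a single bond, and the product carries its unpaired electron on C9. The new ring of the product holds six atoms, the amide nitrogen among them.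

Which distances describe the transition state, then, and how do they stand beside those of the two minima? The allyl double bond of the computation shows a C6-C9 distance of 1.32 Å in the path's first minimum. The forming bond shows C6-C2 of length 2.29 Å in the transition state, beside C6-C9 at 1.35 Å at the saddle. The closed ring shows a C6-C2 separation of 1.51 Å at the end of the path, next to a C6-C9 distance of 1.49 Å at the product end.

Now the energy: what is the barrier, and where does the step finish? For the energies, counting starts at the minimum on the reactant side, in gas-phase free energy (Grimme's treatment of low modes, 1 atm and 298 K). The origin of energies and geometries is a neural network potential named OrbMol v2. For the closure onto C6, the calculation shows a barrier that comes to 6.1 kcal/mol. The step carries a -31.5 kcal/mol reaction energy from start to end of the path. The path started from one initial conformer. The potential was trained to match ωB97M-V with def2-TZVPD.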